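Trust nothing that cannot be read off the drawing, so start at the reactant end, with two separate molecules and the reaction as written: `CC(=O)/[CH:5]=[N+:7](/C)[O-:1].c1coc([C:4]#[CH:8])n1>>CC(=O)[C@H:5]1[N:7](C)[O:1][CH:8]=[C:4]1c1ncco1`. As drawn, from left to right, this step is a 1,3-dipolar cycloaddition of a nitrone to an alkyne. Check the left side atom by atom. In one molecule, `CC(=O)/[CH:5]=[N+:7](/C)[O-:1]`, C5 carries a hydrogen and an acetyl group and is double-bonded to N7. N7 bears a methyl group and a formal positive charge, and O1, joined to N7, bears a formal negative charge. In the other molecule, `c1coc([C:4]#[CH:8])n1`, C4 and C8 share a triple bond. C8 carries a hydrogen, and C4 carries a ring that holds one oxygen and one nitrogen.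

Now check the right side against the same labels. C5 is bonded to C4, and O1 is bonded to C8. So two bonds form, C5-C4 and O1-C8, and none breaks as drawn. C5-N7 drops to a single bond, and C4-C8 drops to a double bond. Walk round the new ring: C5, N7, O1, C8, C4, and back to C5, five atoms in all. C5 keeps its hydrogen and its acetyl group, N7 keeps its methyl group, C8 keeps its hydrogen, and C4 keeps its ring. The formal charges on N7 and O1 are gone.

Energies and distances have to come from the calculation. Throughout, energies are given in electronic energy at B3LYP-D3(BJ)/def2-SVP in the gas phase and a barrier is counted from the complex of the two partners, unless something else is named. Also, bond orders are Wiberg bond orders in the IAO basis and charges are IAO charges.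

Take the pair C5 and C4, and the pair O1 and C8. How far apart does each pair stand partway up the path? In the calculation, 24% into the stretch of the path in which the bonds change, the electronic energy at B3LYP-D3(BJ)/def2-SVP in the gas phase stands at 12.7 kcal/mol above the complex of the two partners; C5-C4 is 2.43 Å long (bond order 0.14), O1-C8 is 2.20 Å long (0.19).

Where on the path does the transition state lie? 39% of the stretch of the path in which the bonds change lies before the transition state. The reacting atoms form a ring of five atoms there, and the structure is s-trans: the non-reacting carbonyl group on C5 has its oxygen on the side of its bond to C5 away from the double bond C5-N7.

How high does that transition state stand? The calculation finds a barrier of 15.2 kcal/mol in electronic energy above the complex of the two partners at B3LYP-D3(BJ)/def2-SVP in the gas phase. Beside it stands a barrier of 16.8 kcal/mol in electronic energy above the complex of the two partners at ωB97M-V/def2-TZVP//B3LYP-D3(BJ)/def2-SVP in the gas phase.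

Is this transition state early or late, judged by C5-C4 and O1-C8 as a pair? At the transition state the two forming bonds stand, on average, at 31% of their change in bond order; under 40% counts as early and over 60% as late, so it is early; the per cent of the stretch measures something else, the place on the way. Along the path the bonds change in one stage.

What do C5-C4 and O1-C8 look like beyond the transition state? On the computed path, 73% into the stretch of the path in which the bonds change, the electronic energy at B3LYP-D3(BJ)/def2-SVP in the gas phase stands at 9.6 kcal/mol below the complex of the two partners; C5-C4 is 1.79 Å long (bond order 0.78), O1-C8 is 1.60 Å long (0.87). The path goes on beyond the point at 73% of that stretch: the energy there is still 34.1 kcal/mol above the minimum at the product end of the path. The step has a reaction energy that comes to -43.7 kcal/mol in electronic energy between the minima at the two ends of the path at B3LYP-D3(BJ)/def2-SVP in the gas phase.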